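Take the reaction as drawn, `O=[C:1]=[CH:9]Br.C[CH:6]=[O:3]>>C[C@H:6]1[C@@H:9](Br)[C:1](=O)[O:3]1`, and look at what sits on the atoms that react. As drawn, from left to right, this step is a [2+2] cycloaddition of a ketene with a carbonyl compound to a beta-lactone.

What do you have on the left? The molecule `O=[C:1]=[CH:9]Br` is bromoketene. Its central carbon, C1, carries a double bond to an oxygen that stays out of the bond changes and a second double bond to C9. And what sits on C9? A bromine and one hydrogen. The partner, `C[CH:6]=[O:3]`, is acetaldehyde. Its carbonyl carbon, C6, bears a methyl group and one hydrogen, and O3 is its carbonyl oxygen, with no further substituent. You therefore have one double bond to work with in each molecule: C9-C1 in the ketene and C6-O3 in the aldehyde.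

Which bonds have to change? Look for the new ones, and you will count two. C9-C6 forms, a new carbon-carbon bond between the bromine-bearing carbon of the ketene and the carbonyl carbon of the aldehyde. C1-O3 forms, a new carbon-oxygen bond between the central carbon of the ketene and the oxygen of the aldehyde. Does anything break? No bond is lost outright. C9-C1 drops to a single bond, and C6-O3 drops to a single bond.

What do you get on the right? In `C[C@H:6]1[C@@H:9](Br)[C:1](=O)[O:3]1` a four-membered ring is new, made of C1, C9, C6 and O3. The drawing gives C6 and C9 each a defined configuration.

Counted from the separated molecules: electronic energies, gas phase, geometries from B3LYP-D3(BJ)/def2-SVP throughout. 15.7 kcal/mol at B3LYP-D3(BJ)/def2-SVP, 19.6 kcal/mol at ωB97M-V/def2-TZVP: this step's barrier moves by +3.9 kcal/mol between the two. For that change the class's median is +4.8 kcal/mol over 357 steps computed alike; eight of ten lie between +3.5 kcal/mol and +6.6 kcal/mol; this step lies inside that span. A next step of this class computed alike: its barrier at B3LYP-D3(BJ)/def2-SVP plus the class's median, give or take 1.8 kcal/mol, is what to expect at ωB97M-V/def2-TZVP: it held in eight of ten or more of these steps. For this step the sum is 20.5 kcal/mol and the barrier at ωB97M-V/def2-TZVP 19.6 kcal/mol: 0.9 kcal/mol apart, within the allowance.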